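Before trusting any number, take only what the drawing establishes: `FC(F)(F)[C:3]#[N+:4][O-:8].CC/[CH:6]=[N:2]/C>>CC[C@H:6]1[O:8][N:4]=[C:3](C(F)(F)F)[N:2]1C`. As drawn, from left to right, this step is a 1,3-dipolar cycloaddition of a nitrile oxide to an imine. Partner A is `[O-:8][N+:4]#[C:3]C(F)(F)F`, which bears C3, N4 and O8, and partner B is `CC/[CH:6]=[N:2]/C`, which bears N2 and C6.

The trifluoromethyl group sits directly on C3, and C3 is joined to N4 by a triple bond. N4 carries the positive formal charge and O8 the negative one. In the other molecule, C6 bears an ethyl group and a hydrogen, N2 bears a methyl group, and a double bond joins these two atoms. Two bonds form, C3-N2 and O8-C6, and the product is a ring of five atoms. C3-N4 is triple as drawn and double in the product; N2-C6 is double as drawn and single in the product.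

A drawing of the two ends leaves the path between them open. Do both new bonds take shape at one pace? Which partner gives electrons, and what does each partner pay to reach the geometry of the saddle point? How high is the climb, and where does it end?

The lengths have to come before anything else. The optimised saddle point has 1.93 Å for C3-N2 and 3.16 Å for O8-C6 at the transition state. For scale, the finished ring has C3-N2 measuring 1.38 Å at the product end of the path and O8-C6 measuring 1.44 Å. Is this structure a genuine saddle point at all? It has a single imaginary frequency of 401i cm-1. And what moves in that mode? Of the stretching of the two forming bonds in the imaginary mode, C3-N2 makes up 87%.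

A length is still a poor gauge of bonding, so bond orders are needed. Bond orders are Wiberg bond orders in the IAO basis and charges are IAO charges, at B3LYP-D3(BJ)/def2-SVP. The same structure has C3-N2 with a bond order of 0.38 at the transition state and O8-C6 with a bond order of 0.06. How far has each bond come? C3-N2 has made 33% of its change in bond order, and O8-C6 has made 6% of its change in bond order. At the transition state, C3-N2 is further along than O8-C6. Where, then, does the structure lie between the two ends? The two forming bonds have made 20% of their change in bond order on average at the transition state, and the saddle point is early.

Next, the direction of the electron flow has to be settled. In the calculation, partner B has given up 0.27 e of charge at the transition state. Among the frontier orbitals, the gap from the HOMO of partner A to the LUMO of partner B at B3LYP-D3(BJ)/def2-SVP, 8.3 eV, is larger than the gap from the HOMO of partner B to the LUMO of partner A at B3LYP-D3(BJ)/def2-SVP, 5.7 eV.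

Energies come next, and their terms need fixing: here the level is ωB97M-V/def2-TZVP//B3LYP-D3(BJ)/def2-SVP in the gas phase, energies are told in enthalpy and a barrier is measured from the complex of the two partners, save where something else is named. What does the bending cost each partner? The electronic distortion energy of partner B at B3LYP-D3(BJ)/def2-SVP in the gas phase, 2.2 kcal/mol, is smaller than that of partner A, 15.8 kcal/mol. Does the attraction between the two distorted partners pay for it? The 15.8 kcal/mol of electronic energy to distort partner A, the 2.2 kcal/mol of electronic energy to distort partner B and the electronic interaction energy of -15.0 kcal/mol between them add up to the barrier of 3.0 kcal/mol in electronic energy above the separated molecules at B3LYP-D3(BJ)/def2-SVP in the gas phase.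

How high is the climb from the complex? The calculation gives a barrier of 11.4 kcal/mol at ωB97M-V/def2-TZVP//B3LYP-D3(BJ)/def2-SVP in the gas phase, in enthalpy, above the complex of the two partners. Where does the step end? The path closes with a reaction energy of -43.6 kcal/mol at ωB97M-V/def2-TZVP//B3LYP-D3(BJ)/def2-SVP in the gas phase, in enthalpy, between the minima at the two ends of the path.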